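Which bonds are new and which are gone in the step between this alkyne and this sulfenic acid, and what stands at each reacting atom? The alkyne `CC(C)([N+](=O)[O-])[C:3]#[CH:8]` has on C3 a carbon bearing two methyl groups and a nitro group, and on C8, the other end of the triple bond, one hydrogen. The sulfenic acid `C[S:1][OH:5]` has a methyl group on S1; S1 is bonded to O5, and O5 carries H5. The product is `CC(C)([N+](=O)[O-])[C:3](=[CH2:8])[S@@:1](C)=[O:5]`. The step drawn here, read from left to right, is a syn addition of a sulfenic acid to an alkyne over five centres, giving the vinyl sulfoxide. Two bonds form in this step: C8-H5 and C3-S1. One breaks: O5-H5. H5 passes from O5 to C8. C8-C3, a triple bond in the alkyne, is drawn as a double bond in the product. C8 is there a methylene end with two hydrogens, the former H5 and the one it had in the alkyne. C3 carries S1, C8 and the carbon with the two methyl groups and the nitro group. S1 in the product is bonded to its methyl group, to C3 and to O5, and the drawing gives S1 a defined configuration. The sulfur-oxygen bond, single in the acid, is drawn double in the sulfoxide. The energies are electronic, in the gas phase; the two levels differ in how the energy is computed, not in the structures: the geometries are those of B3LYP-D3(BJ)/def2-SVP; by reaction energy is meant the difference between the separate, relaxed molecules of the two sides. For this step the calculation gives a reaction energy of -29.6 kcal/mol at M06-2X/def2-TZVP and of -32.1 kcal/mol at ωB97M-V/def2-TZVP; the shift is -2.5 kcal/mol. For this class (289 counted steps), the shift has its median at -2.9 kcal/mol; -3.4 kcal/mol to -2.6 kcal/mol holds eight of ten; this step is among those counted and lies over that span. As to a further step of the class, take 2.9 kcal/mol off the value at M06-2X/def2-TZVP, and the result estimates that step's reaction energy at ωB97M-V/def2-TZVP, with a margin of 0.5 kcal/mol (how far that span reaches from its median); such a margin covers the move from one level to the other and says nothing of the error left at the second. For this step the rule yields -29.6 kcal/mol less 2.9 kcal/mol, that is -32.5 kcal/mol, against -32.1 kcal/mol at ωB97M-V/def2-TZVP; the two values lie 0.4 kcal/mol apart, inside the margin; since the margin is the span's longer side, a step beyond the end nearer the median can still lie inside it.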